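`CC[C:1]#[N+:2][N-:4]C.Fc1ccc([C:3]#[CH:5])cc1>>CC[c:1]1[n:2][n:4](C)[c:3](-c2ccc(F)cc2)[cH:5]1`

`CC[C:1]#[N+:2][N-:4]C.CC(C)(C)[C:3]#[CH:5]>>CC[c:1]1[n:2][n:4](C)[c:3](C(C)(C)C)[cH:5]1`

The pair shown is made of two reactions of a single class: each time, from left to right as drawn, a 1,3-dipolar cycloaddition of a nitrile imine to an alkyne.

Same in both the 4-fluorophenyl member and the tert-butyl member: the left-hand side holds one and the same nitrile imine, with an ethyl group on C1, a methyl group on N4, a triple bond between C1 and N2, a formal plus on N2 and a formal minus on N4. Its partner on that side is a terminal alkyne, with a triple bond between C3 and C5 and a hydrogen on C5. The right-hand side is a single neutral molecule with a five-membered ring, running C1, N2, N4, C3, C5 and back to C1.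

Two bonds form, C1-C5 and N4-C3, and they close that ring. Gone are the two triple bonds, C1-N2 and C5-C3: each is a ring double bond when the ring is drawn with localised bonds. The two formal charges are gone as well. No pair of atoms bonded on the left-hand side is separated on the right-hand side.

One group changes between the members, the one on C3: a 4-fluorophenyl group in the 4-fluorophenyl member, a tert-butyl group in the tert-butyl member. On the left-hand side it stands directly on the alkyne carbon C3. On the right-hand side it stands on the same atom, now the ring atom between N4 and C5. Each side therefore has the group on an atom whose bonds change, joined through a carbon of the group. The fluorine is further off, on the phenyl ring position opposite that carbon.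

A difference of 1.0 kcal/mol or less is too close to call; above that, the lower reaction energy is the more negative or less positive one; the level B3LYP-D3(BJ)/def2-SVP and electronic energy are common to the four reaction energies; reactants and products keep their gas-phase structures, and the solvent model is applied to these in a single-point calculation; for both members the reaction energy is taken between the separate, relaxed molecules of the two sides, right-hand side less left-hand side.

In the gas phase the reaction energy of the 4-fluorophenyl member is -110.4 kcal/mol and that of the tert-butyl member -108.8 kcal/mol, so that the 4-fluorophenyl member lies 1.6 kcal/mol lower.

The 4-fluorophenyl member's reaction energy in a conductor-like polarizable continuum model of acetonitrile amounts to -108.5 kcal/mol, the tert-butyl member's to -106.8 kcal/mol: the 4-fluorophenyl member is lower in reaction energy by 1.7 kcal/mol.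

The difference, the tert-butyl member's reaction energy less the 4-fluorophenyl member's, is what a formal exchange would cost or give: the tert-butyl member's reaction forwards together with the 4-fluorophenyl member's backwards.

Putting the conductor-like model of acetonitrile in place of the gas phase shifts the 4-fluorophenyl member's reaction energy by +1.9 kcal/mol and the tert-butyl member's by +2.0 kcal/mol; with its sign, the difference is +1.6 kcal/mol before and +1.7 kcal/mol after the change, 0.1 kcal/mol apart.

In this class, where 190 pairs of 199 reactions are counted, the median sizes are 1.4 kcal/mol for the shift of a reaction energy and 0.6 kcal/mol for the change of a difference; in eight pairs out of ten the change stays at 1.3 kcal/mol or less; 136 pairs can be ranked in the gas phase, and in the conductor-like model of acetonitrile the ranking is unchanged in 119, reversed in none and lost, as too close, in 17; the pairs counted for the class include this pair.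

If a pair is a new one of this class, estimate the difference in the conductor-like model of acetonitrile by the one in the gas phase; eight times out of ten the two lie within 1.3 kcal/mol; the lower member stays the lower in 119 of 136 pairs that can be ranked; for a single reaction energy the median shift is 1.4 kcal/mol: at least twice a difference's 0.6 kcal/mol; the accuracy of the continuum model is not what these counts test.

This pair's own difference changes by 0.1 kcal/mol between the two settings, within the rule's 1.3 kcal/mol; the ranking is the same both times: the 4-fluorophenyl member lies lower in the gas phase and in the conductor-like model of acetonitrile.

How often such an estimate holds was counted on some computed cases of the class; for further cases it may hold less often.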